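Good morning. Start with me at the reactant end of the path, with the two molecules on the board and every bond as drawn: `CCC(=O)[N-:8][N+:6](C)=[CH2:5].COC[C:3]#[CH:2]>>CCC(=O)[N:8]1[N:6](C)[CH2:5][C:3](COC)=[CH:2]1`. What kind of step is this? The step drawn here, read from left to right, is a 1,3-dipolar cycloaddition of an azomethine imine to an alkyne.

Now read the left-hand molecule, `CCC(=O)[N-:8][N+:6](C)=[CH2:5]`, atom by atom. You have a chain of three heavy atoms: N8, N6 and C5. N8 carries the negative formal charge and a propanoyl group. N6 carries the positive formal charge and a methyl group, and it is joined to C5, a methylene end, by a double bond. The other molecule, `COC[C:3]#[CH:2]`, is a terminal alkyne: C2 bears a hydrogen, C3 bears the methoxymethyl group, and C3-C2 is a triple bond.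

Next compare this with the right-hand side, `CCC(=O)[N:8]1[N:6](C)[CH2:5][C:3](COC)=[CH:2]1`. You find a five-membered ring, and both formal charges are gone. Walk round that ring and you meet N8, N6, C5, C3 and C2, and then N8 again. Two bonds form: C5-C3 joins the methylene end to the substituted alkyne carbon, and N8-C2 joins the acylated nitrogen to the terminal carbon. C5-N6 drops to a single bond, and C3-C2, a triple bond on the left, stands as a double bond in the ring. Notice too that N6 keeps its methyl group, N8 its propanoyl group and C3 its methoxymethyl group.

Now we walk along the path. What follows is electronic energy at B3LYP-D3(BJ)/def2-SVP in the gas phase, with each barrier counted from the complex of the two partners, wherever nothing else is named. Bond orders are Wiberg bond orders in the IAO basis. Keep your eye on C5 and C3, and on N8 and C2: once 1% of the stretch of the path in which the bonds change lies behind, the electronic energy at B3LYP-D3(BJ)/def2-SVP in the gas phase has come to 6.0 kcal/mol above the complex of the two partners; C5-C3 measures 2.77 Å (bond order 0.06), N8-C2 measures 2.57 Å (0.07).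

Where does the transition state lie? The transition state comes at 35% of the stretch of the path in which the bonds change. How high is it? The climb comes out in the calculation as a barrier of 9.8 kcal/mol in electronic energy above the complex of the two partners at B3LYP-D3(BJ)/def2-SVP in the gas phase. Beside that stands a barrier of 13.4 kcal/mol in electronic energy above the complex of the two partners at ωB97M-V/def2-TZVP//B3LYP-D3(BJ)/def2-SVP in the gas phase. Is this transition state early or late? At the transition state the two forming bonds stand, on average, at 24% of their change in bond order; under 40% counts as early and over 60% as late, so it is early; the per cent of the stretch measures something else, the place on the way. The path runs in one stage.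

Now look again at C5-C3 and N8-C2: once 76% of the stretch of the path in which the bonds change lies behind, the electronic energy at B3LYP-D3(BJ)/def2-SVP in the gas phase has come to 17.2 kcal/mol below the complex of the two partners; C5-C3 measures 1.67 Å (bond order 0.87), N8-C2 measures 1.83 Å (0.77). The path goes on beyond the point at 76% of that stretch: the energy there is still 42.9 kcal/mol above the minimum at the product end of the path. The calculation gives a reaction energy of -60.1 kcal/mol in electronic energy between the minima at the two ends of the path at B3LYP-D3(BJ)/def2-SVP in the gas phase.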